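If all I have is `C[N-:4][N+:3]#[C:2]C(F)(F)F.CC(=O)N(C)C[C:7]#[CH:5]>>CC(=O)N(C)C[c:7]1[n:4](C)[n:3][c:2](C(F)(F)F)[cH:5]1`, what can I work out about which bonds change and how high the barrier is?

The forecaster reasoned that a product with a new five-membered ring should lie strongly downhill of the starting molecules. Keep that thought in mind while we read the drawing together.

As drawn, from left to right, this step is a 1,3-dipolar cycloaddition of a nitrile imine to an alkyne.

Partner A is `C[N-:4][N+:3]#[C:2]C(F)(F)F`, which bears C2, N3 and N4, and partner B is `[CH:5]#[C:7]CN(C)C(C)=O`, which bears C5 and C7.

Let us go through it atom by atom. In partner A, C2 carries the trifluoromethyl group and is triple-bonded to N3. N3 bears a formal positive charge, and N4 bears a formal negative charge and a methyl group. In partner B, C5 is the terminal alkyne carbon with its hydrogen, and C7 carries the methylene that leads to the amide nitrogen. C2-C5 forms and N4-C7 forms, so the three atoms of partner A and the two alkyne carbons close into a five-membered ring.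

Now back to the forecaster. It reasoned that the trifluoromethyl group would make C2 the more electrophilic and more reactive end of the dipole. It thought the methyl-bearing N4 would be the softer and less reactive end. On the alkyne, the forecaster expected the terminal carbon C5 to be the open site with the larger orbital coefficient. C7 was thought to be the less accessible carbon. The forecaster concluded that the pairing of C2 with C5 should give the shorter of the two forming bonds at the transition state, with N4-C7 expected to stay distinctly longer.

The forecaster inferred that so downhill a ring closure should have a transition state resembling the separated molecules, with both forming bonds still long. It expected an early transition state. On the height of the barrier, the forecaster argued that the trifluoromethyl group should lower the empty orbital of the dipole and speed the addition. The alkyne was thought to be essentially unactivated. From these two points it inferred a figure for the barrier above the separated molecules.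

With those expectations set down, we can turn to the calculation and begin with the geometry at the saddle point, the structure where the two molecules meet. It is a true saddle, with a single imaginary frequency of 301i cm-1, and the path has a single stage.

The optimised structure has C2-C5 measuring 2.29 Å at the transition state. The forecast of 2.22 Å for C2-C5 is 0.07 Å shorter than the calculated value and counts as a hit. Moving across the closing ring, we meet N4-C7 measuring 2.56 Å. The forecast of 2.50 Å for N4-C7 is 0.06 Å shorter than the calculated value and counts as a hit. For comparison, the closed ring has C2-C5 measuring 1.42 Å at the product end of the path and N4-C7 measuring 1.37 Å.

The motion over the saddle is worth a look too. C2-C5 makes up 76% of the stretching of the two forming bonds in the imaginary mode, and N4-C7 makes up 24% of the stretching of the two forming bonds in the imaginary mode.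

Next comes a second measure of the bonds. Bond orders are Wiberg bond orders in the IAO basis and charges are IAO charges, at B3LYP-D3(BJ)/def2-SVP. How far have the new bonds come? The bond order of C2-C5 at the transition state, 0.22, is larger than that of N4-C7, 0.14. C2-C5 has made 17% of its change in bond order at the transition state, and N4-C7 has made 11% of its change in bond order. On average the two forming bonds stand at 14% of their change in bond order, with a synchronicity of 0.81 at the transition state. Along the path N4-C7 lags behind C2-C5. Within the starting molecules the calculation has a bond order of 1.55 for N3-N4 at the transition state, a bond order of 2.00 for C2-N3 and a bond order of 2.66 for C5-C7. The blind forecast that the transition state would be early holds: this is an early transition state.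

Now we can put energies on all this. The level is ωB97M-V/def2-TZVP//B3LYP-D3(BJ)/def2-SVP in the gas phase, the energies are given in electronic energy with zero-point energy and a barrier is counted from the separated molecules, unless something else is named. Two energies describe the meeting itself. The electronic distortion energy of partner B at B3LYP-D3(BJ)/def2-SVP in the gas phase, 3.5 kcal/mol, is smaller than that of partner A, 9.5 kcal/mol. Next comes an electronic interaction energy of -11.2 kcal/mol between the two distorted partners at the transition state at B3LYP-D3(BJ)/def2-SVP in the gas phase. The whole step comes with a reaction energy that comes to -116.0 kcal/mol in electronic energy with zero-point energy between the separate, relaxed molecules of the two sides at ωB97M-V/def2-TZVP//B3LYP-D3(BJ)/def2-SVP in the gas phase.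

That leaves the height you asked about. Keeping the structures of the saddle point and of the minima on both sides as B3LYP-D3(BJ)/def2-SVP gave them, the barrier in electronic energy with zero-point energy above the separated molecules in the gas phase is 2.2 kcal/mol at B3LYP-D3(BJ)/def2-SVP, 5.6 kcal/mol at B3LYP-D3(BJ)/def2-TZVP, 8.9 kcal/mol at M06-2X/def2-TZVP and 7.0 kcal/mol at ωB97M-V/def2-TZVP. The blind forecast of 11.0 kcal/mol for the barrier in electronic energy with zero-point energy above the separated molecules at ωB97M-V/def2-TZVP//B3LYP-D3(BJ)/def2-SVP in the gas phase lies 4.0 kcal/mol over the calculated value.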